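In the reactant `COC[C@@H:5]([C:2](C)=[O:7])[Si:4](C)(C)C` the carbon C5 carries four different partners: a hydrogen, a methoxymethyl group, the trimethylsilyl group through Si4, and the acetyl carbon C2. C2 in turn bears a methyl group and the carbonyl oxygen O7. Silicon and oxygen are thus separated by two carbons, C5 and C2, and each of them sits at one end of a short chain Si4, C5, C2, O7. In the product `COC/[CH:5]=[C:2](/C)[O:7][Si:4](C)(C)C` the silyl group is found on oxygen, and the two carbons between are joined by a double bond that has the methoxymethyl group on C5 and the methyl group on C2.

Reading one structure against the other gives the bond changes. Si4-O7 forms. Si4-C5 breaks. C5-C2 rises to a double bond, and C2-O7 drops to a single bond. No atom leaves the molecule and none enters it, so the step is a migration of the silyl group from carbon to oxygen within one molecule, and the three methyl groups on Si4 stay where they are.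

How high is the barrier of this migration, and how does the number depend on the level at which it is evaluated? The saddle point and the minima on both sides were optimised at one level only, and every other level is a single point on those geometries. As a convention for what comes next, the level is B3LYP-D3(BJ)/def2-SVP in the gas phase and the energies are given in electronic energy, unless something else is named; a barrier is counted from the reactant at its lowest located minimum.

The shifts come before the barriers themselves. The dispersion term is taken by itself: at B3LYP-D3(BJ)/def2-SVP, in electronic energy, the D3(BJ) dispersion term moves the barrier, counted from the reactant at its lowest located minimum, by 0.1 kcal/mol, which counts as about the same. Next comes a change of both the functional and the basis set: going from B3LYP-D3(BJ)/def2-SVP to M06-2X/6-311+G(d,p)//B3LYP-D3(BJ)/def2-SVP, in electronic energy in the gas phase, moves the barrier, counted from the reactant at its lowest located minimum, by 0.0 kcal/mol, which counts as about the same. For the third level, going from B3LYP-D3(BJ)/def2-SVP to PBE0-D3(BJ)/def2-TZVP//B3LYP-D3(BJ)/def2-SVP, in electronic energy in the gas phase, lowers the barrier, counted from the reactant at its lowest located minimum, by 4.1 kcal/mol. The last two levels share a functional and differ in the basis set. With the one basis set, going from B3LYP-D3(BJ)/def2-SVP to ωB97X-D/6-311+G(d,p)//B3LYP-D3(BJ)/def2-SVP, in electronic energy in the gas phase, raises the barrier, counted from the reactant at its lowest located minimum, by 1.6 kcal/mol. With the other, going from B3LYP-D3(BJ)/def2-SVP to ωB97X-D/def2-TZVP//B3LYP-D3(BJ)/def2-SVP, in electronic energy in the gas phase, lowers the barrier, counted from the reactant at its lowest located minimum, by 1.1 kcal/mol.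

What are the barriers behind these shifts? For the silyl migration from C5 to O7, on the geometries optimised at B3LYP-D3(BJ)/def2-SVP, the saddle point's and those of the minima on both sides, the barrier in electronic energy above the reactant at its lowest located minimum in the gas phase comes to 37.0 kcal/mol at B3LYP-D3(BJ)/def2-SVP, 36.9 kcal/mol at B3LYP/def2-SVP, 37.0 kcal/mol at M06-2X/6-311+G(d,p), 32.9 kcal/mol at PBE0-D3(BJ)/def2-TZVP, 38.6 kcal/mol at ωB97X-D/6-311+G(d,p) and 35.9 kcal/mol at ωB97X-D/def2-TZVP.

What does the step give back once the silyl group has arrived on O7? At the geometry's own level the calculation finds a reaction energy of -7.2 kcal/mol in electronic energy between the separate, relaxed molecules of the two sides at B3LYP-D3(BJ)/def2-SVP in the gas phase. Leaving the dispersion term out yields a reaction energy of -8.9 kcal/mol in electronic energy between the separate, relaxed molecules of the two sides at B3LYP/def2-SVP//B3LYP-D3(BJ)/def2-SVP in the gas phase. The next single point has a reaction energy of -7.2 kcal/mol in electronic energy between the separate, relaxed molecules of the two sides at M06-2X/6-311+G(d,p)//B3LYP-D3(BJ)/def2-SVP in the gas phase. Then comes a reaction energy of -8.7 kcal/mol in electronic energy between the separate, relaxed molecules of the two sides at PBE0-D3(BJ)/def2-TZVP//B3LYP-D3(BJ)/def2-SVP in the gas phase. The remaining pair of levels gives a reaction energy of -4.6 kcal/mol in electronic energy between the separate, relaxed molecules of the two sides at ωB97X-D/6-311+G(d,p)//B3LYP-D3(BJ)/def2-SVP in the gas phase and a reaction energy of -8.6 kcal/mol in electronic energy between the separate, relaxed molecules of the two sides at ωB97X-D/def2-TZVP//B3LYP-D3(BJ)/def2-SVP in the gas phase.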